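On seeing `Fc1c(F)c(F)c(-c2ccc[c:1]([N:2]=[N+:8]=[N-:6])[n:9]2)c(F)c1F>>Fc1c(F)c(F)c(-c2ccc[c:1]3[n:2][n:8][n:6][n:9]23)c(F)c1F`, the forecaster thought that N6, the end of the azide chain on C1, would swing back onto the ring nitrogen N9. The step drawn here, read from left to right, is an azide-tetrazole ring closure. Reading the drawing for my own sake: the chain N2, N8, N6 hangs on C1, and C1 is bonded to N9 in the six-membered ring. One bond forms, N9-N6. The product as drawn has a five-membered ring of four nitrogens and one carbon, fused to the six-membered ring. The pentafluorophenyl group stands on the other ring carbon next to N9, in the same place on both sides of the arrow.

The forecaster reasoned that N9 would have to act as a nucleophile toward the electrophilic end of the azide. It argued that anything draining electron density from the six-membered ring would raise the barrier. It thought that the pentafluorophenyl group would do just that, through induction and somewhat by conjugation. A barrier somewhat above that of the same azide without the group should result. For the new bond, the forecaster expected a distance roughly midway between nonbonded contact and the finished single bond. It assumed that the electron-poor ring would leave the step close to thermoneutral or mildly uphill. It concluded that the transition state should be central, neither early nor late.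

Now the calculation. The level is ωB97M-V/def2-TZVP//B3LYP-D3(BJ)/def2-SVP in the gas phase and the energies are given in free energy (harmonic, 1 M), unless something else is named; a barrier is counted from the minimum at the reactant end of the path. The path runs in one stage. The calculation gives a barrier of 21.2 kcal/mol in free energy (harmonic, 1 M) above the minimum at the reactant end of the path at ωB97M-V/def2-TZVP//B3LYP-D3(BJ)/def2-SVP in the gas phase. The blind forecast of 19.0 kcal/mol for the barrier in free energy (harmonic, 1 M) above the minimum at the reactant end of the path at ωB97M-V/def2-TZVP//B3LYP-D3(BJ)/def2-SVP in the gas phase came out 2.2 kcal/mol too low. For the step as a whole there is a reaction energy in free energy (harmonic, 1 M) between the minima at the two ends of the path at ωB97M-V/def2-TZVP//B3LYP-D3(BJ)/def2-SVP in the gas phase that comes to -0.1 kcal/mol.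

Next, the geometry at the top of the path, starting with the new bond. The optimised transition state has N9-N6 at 1.96 Å at the transition state. The forecast of 2.00 Å for N9-N6 came out 0.04 Å too long, which counts as a hit. The closed ring, at the other end, has N9-N6 at 1.35 Å at the product end of the path.

Then, how far the bonds have moved. The bond orders are of Wiberg's kind, in the IAO basis and the charges are IAO charges, at B3LYP-D3(BJ)/def2-SVP. Three bonds are in question: N9-N6, C1-N2 and N8-N6. The computed transition state shows N9-N6 with a bond order of 0.46 at the transition state, C1-N2 with a bond order of 1.19 and N8-N6 with a bond order of 2.08. N9-N6 stands at 38% of its change in bond order. Concerning the position of the saddle point along the path, the blind forecast that the transition state would be central does not hold: the saddle point is early.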